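`FC(F)(F)/[C:8]([CH:9]=[CH2:6])=[CH:3]/[CH3:1]`

Let us begin with what is drawn on the board. A trifluoromethyl group stands on C8, the middle carbon of the chain C1, C3, C8, C9, C6. C3 carries the methyl carbon C1, C9 carries the methylene end C6, and H1 stands on C1. Here is the step: `FC(F)(F)/[C:8]([CH:9]=[CH2:6])=[CH:3]/[CH3:1]>>FC(F)(F)/[C:8](=[CH:9]/[CH3:6])[CH:3]=[CH2:1]`.

The step drawn here, read from left to right, is a [1,5]-sigmatropic hydrogen shift. The molecules on the two sides of this step are the same, though atoms have changed places: the step is degenerate.

Reading across the arrow, we see H1-C1 break and H1-C6 form. Then the rest of the chain: C1-C3 rises to a double bond, C8-C9 rises to a double bond, C3-C8 drops to a single bond, C9-C6 drops to a single bond.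

We have a blind forecast to hand, made from the structures alone. The forecaster reasoned that the chain had to fold to bring C1 and C6 close. It reasoned that the fold and the sharing of H1 between two carbons would both cost energy. The forecaster judged the trifluoromethyl group on C8 too remote from the changing bonds to shift the barrier much, but it was mistaken to call the group remote, since C3-C8 and C8-C9 both change order. The forecaster reasoned that both sides were one compound and expected no energy gap between them.

Before any energy goes on the board, unless the sentence names something else, read every energy as electronic energy at ωB97M-V/def2-TZVP on geometries from B3LYP-D3(BJ)/def2-SVP in the gas phase and every barrier as measured from the reactant at its lowest located minimum. For the saddle point, the calculation gives a 38.3 kcal/mol barrier above the reactant at its lowest located minimum, in electronic energy at ωB97M-V/def2-TZVP//B3LYP-D3(BJ)/def2-SVP in the gas phase. The blind forecast of 37.0 kcal/mol for the barrier in electronic energy above the reactant at its lowest located minimum at ωB97M-V/def2-TZVP//B3LYP-D3(BJ)/def2-SVP in the gas phase came out 1.3 kcal/mol too low, which counts as a hit.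

Now we walk through the kinds of energy, one at a time. Next in the line stands a 35.7 kcal/mol barrier above the reactant at its lowest located minimum, in electronic energy with zero-point energy at ωB97M-V/def2-TZVP//B3LYP-D3(BJ)/def2-SVP in the gas phase. Moving on, we write down a 34.9 kcal/mol barrier above the reactant at its lowest located minimum, in enthalpy at ωB97M-V/def2-TZVP//B3LYP-D3(BJ)/def2-SVP in the gas phase. The harmonic treatment brings us to a 36.3 kcal/mol barrier above the reactant at its lowest located minimum, in free energy (harmonic, 1 atm) at ωB97M-V/def2-TZVP//B3LYP-D3(BJ)/def2-SVP in the gas phase. Treating the low modes separately, we arrive at a 36.5 kcal/mol barrier above the reactant at its lowest located minimum, in free energy (low modes after Grimme, 1 atm) at ωB97M-V/def2-TZVP//B3LYP-D3(BJ)/def2-SVP in the gas phase.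

That leaves the standard state, which for a free energy of dissolved species names the reference concentration to which every species is referred. On that footing we note a 36.3 kcal/mol barrier above the reactant at its lowest located minimum, in free energy (harmonic, 1 M) at ωB97M-V/def2-TZVP//B3LYP-D3(BJ)/def2-SVP in the gas phase. The low-mode treatment gives us a 36.5 kcal/mol barrier above the reactant at its lowest located minimum, in free energy (low modes after Grimme, 1 M) at ωB97M-V/def2-TZVP//B3LYP-D3(BJ)/def2-SVP in the gas phase.

From where do we count? Every barrier so far starts from the reactant at its lowest located minimum. The path itself starts at a minimum of its own, and there we find a 37.6 kcal/mol barrier above the minimum at the reactant end of the path, in electronic energy at ωB97M-V/def2-TZVP//B3LYP-D3(BJ)/def2-SVP in the gas phase.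

Where does the step lead? The path shows a reaction energy that comes to 0.0 kcal/mol between the minima at the two ends of the path, in electronic energy at ωB97M-V/def2-TZVP//B3LYP-D3(BJ)/def2-SVP in the gas phase. The geometry level gives a reaction energy that comes to 0.0 kcal/mol between the minima at the two ends of the path, in electronic energy at B3LYP-D3(BJ)/def2-SVP in the gas phase. The two species show a reaction energy that comes to 0.0 kcal/mol between the reactant and the product, each at its lowest located minimum, in electronic energy at ωB97M-V/def2-TZVP//B3LYP-D3(BJ)/def2-SVP in the gas phase. The blind forecast of 0.0 kcal/mol for the reaction energy in electronic energy between the reactant and the product, each at its lowest located minimum at ωB97M-V/def2-TZVP//B3LYP-D3(BJ)/def2-SVP in the gas phase came out exactly right, which counts as a hit.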